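`C=CC[N:3]=[N+:5]=[N-:4].C1COC([C:1]#[CH:7])O1`

An allyl group sits on N3 of `C=CC[N:3]=[N+:5]=[N-:4]`, the azide nitrogen bonded to carbon; along the chain N3, N5, N4, the central N5 carries a formal positive charge and the terminal N4 a formal negative charge. In `C1COC([C:1]#[CH:7])O1`, the terminal alkyne carbon C7 bears a hydrogen, and the inner alkyne carbon C1 is bonded to a carbon of a dioxolane ring, the ring carbon that stands between the two ring oxygens. Written as one step, the reaction is `C=CC[N:3]=[N+:5]=[N-:4].C1COC([C:1]#[CH:7])O1>>C=CC[n:3]1[n:5][n:4][c:1](C2OCCO2)[cH:7]1`. The step drawn here, read from left to right, is a 1,3-dipolar cycloaddition of an azide to an alkyne. Two bonds form: N3-C7 joins the allyl-bearing nitrogen to the terminal alkyne carbon, and N4-C1 joins the terminal azide nitrogen to the carbon bearing the dioxolane ring. New in `C=CC[n:3]1[n:5][n:4][c:1](C2OCCO2)[cH:7]1` is a five-membered triazole ring of N3, N5, N4, C1 and C7, in which N3 bears the allyl group, C1 the dioxolane ring and C7 its hydrogen. The alkyne's triple bond C7-C1 and the azide bonds N3-N5 and N5-N4 are now ring bonds, and the formal charges on N5 and N4 are gone. Both barriers are electronic energies in the gas phase, counted from the complex of the two partners, on geometries from B3LYP-D3(BJ)/def2-SVP. From B3LYP/def2-SVP to B3LYP-D3(BJ)/def2-SVP this step's barrier goes from 19.7 kcal/mol to 18.5 kcal/mol: by -1.2 kcal/mol. The moves of 93 steps computed alike in its class have the median -1.0 kcal/mol; between -1.9 kcal/mol and +0.4 kcal/mol fall eight of ten moves: this step lies inside that span. The steps scatter around the class's median move, -1.0 kcal/mol, by more than its size, so mind the allowance first; the class's median added to the barrier at B3LYP/def2-SVP estimates the barrier at B3LYP-D3(BJ)/def2-SVP for a next step computed alike, 1.4 kcal/mol being the allowance: it held in eight of ten or more of these steps. With no median added, this step's two barriers, 19.7 kcal/mol and 18.5 kcal/mol, are 1.2 kcal/mol apart; the sum with the median is 18.7 kcal/mol, 0.2 kcal/mol the distance left: within the allowance. This step does not belong to the 93 steps counted.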